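`C=CC[N+:8](=[CH2:7])[O-:4].CO[C:5](C)=[CH2:3]`

Both reactions start from the same molecule, `C=CC[N+:8](=[CH2:7])[O-:4]`, in which the carbon C7 and the oxygen O4 both sit on N8. Its partner is an alkene with a methylene end, C3, and a substituted end, C5. Two new bonds close the product ring of five atoms: C7-C5 and O4-C3. C7-N8 drops to a single bond, as does C5-C3. A methyl group stands on C5 in both reactions. Beside it stands the one thing that is changed: a methoxy group in `[CH2:3]=[C:5](C)OC`, a trifluoromethyl group in `[CH2:3]=[C:5](C)C(F)(F)F`. The changed group sits directly on an atom that gains a bond, and C3 lies next to it.

What should this change at C5 do to the barrier? The forecaster reasoned that the methoxy group would stabilise the free alkene by conjugation. One would expect that conjugation to be given up once C5 turned tetrahedral. The forecaster reasoned that attack of C7 on the carbon with the donor would mismatch the polarization of the alkene. It argued that both effects would weigh on the methoxy member. The trifluoromethyl group was thought to be a strong acceptor that would make the alkene electron-poor. The forecaster mistook the carbon C7 for the nucleophilic end, which in a nitrone is the oxygen, and expected that carbon to engage such an alkene more easily. The forecaster expected the trifluoromethyl member to have the lower barrier and guessed a size for the gap.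

The level is ωB97M-V/def2-TZVP//B3LYP-D3(BJ)/def2-SVP in the gas phase and the energies are given in electronic energy, unless something else is named; a barrier is counted from the separated molecules. The members are compared by their endo transition states, and the exo ones are left out. Endo and exo go by the alkene's methyl group here, and not by its trifluoromethyl or ether group. On the order of the pair, the blind forecast that the trifluoromethyl member would have the lower barrier holds: the barrier in electronic energy above the separated molecules at ωB97M-V/def2-TZVP//B3LYP-D3(BJ)/def2-SVP in the gas phase for the methoxy member, 21.6 kcal/mol, is higher than that for the trifluoromethyl member, 12.9 kcal/mol. The blind forecast of 3.0 kcal/mol for the gap by which the trifluoromethyl member would lie below the other, both barriers taken in electronic energy above the separated molecules at ωB97M-V/def2-TZVP//B3LYP-D3(BJ)/def2-SVP in the gas phase, came out 5.7 kcal/mol too small. Stated from one member to the other, the barrier in electronic energy above the separated molecules at ωB97M-V/def2-TZVP//B3LYP-D3(BJ)/def2-SVP in the gas phase of the trifluoromethyl member lies 8.7 kcal/mol below that of the methoxy member.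

What differs at the two transition states? Bond orders are Wiberg bond orders in the IAO basis and charges are IAO charges, at B3LYP-D3(BJ)/def2-SVP. The changed group stands on C5. The bond to ask about next is C7-C5. C7-C5 at the transition state of the trifluoromethyl member, 2.16 Å, is longer than that bond at the transition state of the methoxy member, 2.12 Å. O4-C3 is the other new bond, at the methylene end. O4-C3 at the transition state of the methoxy member, 2.08 Å, is longer than that bond at the transition state of the trifluoromethyl member, 2.04 Å. How evenly do the two bonds form? O4-C3 and C7-C5 are about equally far along at the transition state of the trifluoromethyl member, and the transition state is central in both members.

Where does each step end? Each reaction ends at its closed ring. The reaction energy in electronic energy between the separate, relaxed molecules of the two sides at ωB97M-V/def2-TZVP//B3LYP-D3(BJ)/def2-SVP in the gas phase for the trifluoromethyl member, -34.8 kcal/mol, is lower than that for the methoxy member, -27.8 kcal/mol. A second pair of barriers stands beside the first: the barrier in electronic energy above the separated molecules at B3LYP-D3(BJ)/def2-SVP in the gas phase for the trifluoromethyl member, 7.0 kcal/mol, is lower than that for the methoxy member, 16.2 kcal/mol.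

What remains is the charge on the carbons of the alkene. At C5, the atom that carries the changed group, the charge on C5 at the transition state of the trifluoromethyl member, -0.09 e, is more negative than that at the transition state of the methoxy member, 0.17 e. The two members are about the same in the charge on C7 and the charge on O4, all at the transition state. C3 is the atom next to C5. The charge on C3 at the transition state of the methoxy member, -0.27 e, is more negative than that at the transition state of the trifluoromethyl member, -0.20 e. Does the charge on C3 go along with the barrier in this pair? In this pair the lower barrier in electronic energy above the separated molecules at ωB97M-V/def2-TZVP//B3LYP-D3(BJ)/def2-SVP in the gas phase goes with the less negative charge on C3 at the transition state.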